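Two carbonyl-bearing groups share one nitrogen in the reaction drawn as `C[C:3](=O)[NH:6][C:2](O)=[O:8]>>[H]/[N:6]=[C:2](\O)[O:8][C:3](C)=O`: N6 carries an acetyl group through C3, a carboxylic acid group through C2, and one hydrogen. A class here gathers steps in which the same bonds change; in this step a carbon-oxygen bond forms, a carbon-nitrogen bond breaks, a carbon-nitrogen single bond becomes a double bond and a carbon-oxygen double bond becomes a single bond; its fellow members are steps that start from one molecule, from two public data sets, recomputed here. Of a structure only the changing bonds, and which of them have an atom in common, decide on membership; 10 non-hydrogen atoms is the largest member's size.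

C3 bears a methyl group and a carbonyl oxygen, and C2 bears a hydroxyl group and the doubly bonded oxygen O8, which is the atom that receives the acetyl group. A single molecule rearranges here: the acetyl group changes its point of attachment from N6 to O8. The N6-C3 bond breaks and the C3-O8 bond forms. On the other side of the same four atoms, N6-C2 rises to a double bond and C2-O8 drops to a single bond. At the saddle point the reacting atoms C3, N6, C2 and O8 form a ring of four atoms. What is new in the product is an oxygen bridge, O8 between C2 and C3, and a carbon-nitrogen double bond, with N6 bearing one hydrogen and C2 bearing the hydroxyl group beside it.

Counted from the minimum at the reactant end of the path: electronic energies, gas phase, geometries from B3LYP-D3(BJ)/def2-SVP throughout. 47.9 kcal/mol at B3LYP-D3(BJ)/def2-SVP, 46.0 kcal/mol at ωB97M-V/def2-TZVP: this step's barrier moves by -1.9 kcal/mol between the two. Its class, 122 steps computed alike, has a median of -1.3 kcal/mol for that change, with eight of ten from -2.6 kcal/mol to +2.0 kcal/mol: this step lies inside that span. The class's median move, -1.3 kcal/mol, is smaller than the allowance, so it is the allowance that counts; what carries over to a next step computed alike is the barrier at B3LYP-D3(BJ)/def2-SVP plus the class's median, with an allowance of 3.3 kcal/mol, as an estimate of the barrier at ωB97M-V/def2-TZVP: eight of ten or more of the counted steps lay inside. Taken as it is, this step's barrier at B3LYP-D3(BJ)/def2-SVP misses the one at ωB97M-V/def2-TZVP by 1.9 kcal/mol; the sum with the median, 46.6 kcal/mol, is 0.6 kcal/mol off, within the allowance. The 122 steps counted include this step.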